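The first side consists of two molecules, `C=C=O` and `C=CC(=O)C#N`. With labels they read `O=[C:1]=[CH2:9]` and `C=[CH:3][C:7](C#N)=[O:5]`. The ketene is a row of three heavy atoms. Its terminal methylene carbon C9 is double-bonded to C1, and C1 is double-bonded to an oxygen atom. The second molecule carries three groups on one carbonyl carbon, C7: the oxygen O5 by a double bond, a cyano group, and a vinyl group attached at its inner carbon C3. The two molecules are drawn apart.

Labels run through the whole chain; which of several like atoms carries a label into the next step is our convention and no finding. From the first structure to the last, by the labels: C9-C7, C1-C3 and C1-O5 are there at the end and were not at the start; C7-C3 and C1-C9 were there at the start and are not at the end. Which of these changes belongs to which step? What molecule stands at the joint of the two steps? How high does each saddle point lie, and how far has each bond come there?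

For the first step: in step 1 C9-C7 and C1-C3 form and C7-C3 breaks. The atoms named are C9, C7, C3 and C1, and at the saddle point the reacting atoms form a ring of four atoms. The product is one molecule, `C=CC(=O)CC(=O)C#N`, with labels `C=[CH:3][C:1](=O)[CH2:9][C:7](C#N)=[O:5]`. In it the vinyl carbon C3 is bonded to C1. C1 keeps its double-bonded oxygen and is bonded to the methylene carbon C9. C9 is bonded to C7, which bears O5 and the cyano group as in the reactant. In the product C3 and C7 are no longer bonded, and the ketene unit of C1 and C9 stands between them. C9-C1 drops to a single bond between the two drawings, and the cumulated double bonds of the ketene are replaced by an ordinary ketone carbonyl at C1. The molecule has two carbonyl groups on one methylene carbon.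

What does the ring of four atoms cost? All energies here are electronic energies, without zero-point or thermal corrections, at B3LYP-D3/TZVP in the gas phase; a barrier counts from the side before its step, each molecule optimised on its own. A trained classifier tied each saddle point to its reaction in the RGD1 data set, which reports no path followed from any of them at a DFT level; the energies, at B3LYP-D3/TZVP, are the set's own; bond orders and charges are ours, at B3LYP-D3(BJ)/def2-SVP on its geometries. For this saddle point the calculation finds a barrier of 52.1 kcal/mol for step 1. The way back meets a reverse barrier of 71.6 kcal/mol for step 1. Between the two sides stands a reaction energy of -19.5 kcal/mol for step 1. How far has each of the three bonds come at the saddle point? The optimised structure has lengths of 1.59 Å for C9-C7 and 1.99 Å for C1-C3 and 1.70 Å for C7-C3 at the saddle point of step 1. On the meaning of the next numbers: the charges are IAO charges and the bond orders are of Wiberg's kind, in the IAO basis, at B3LYP-D3(BJ)/def2-SVP on the data set's geometries. The ring shows C9-C7 with a bond order of 0.85 at the saddle point of step 1, C1-C3 with a bond order of 0.38 and C7-C3 with a bond order of 0.71. The carbon-carbon bond of the ketene unit appears as C9-C1 with a bond order of 1.06.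

The reactant of the second step is `C=[CH:3][C:1](=O)[CH2:9][C:7](=[O:5])C#N` alone. In that drawing C1, C9, C7 and O5 stand in a row: C1 is bonded to C9, C9 to C7, and C7 is double-bonded to O5. Which bonds change among these four atoms? In step 2 C1-O5 forms and C1-C9 breaks. At the saddle point the reacting atoms form a ring of four atoms, C1, C9, C7 and O5. The product is `C=CC(=O)OC(=C)C#N`, with labels `C=[CH:3][C:1](=O)[O:5][C:7](C#N)=[CH2:9]`. In it C1, with its vinyl group and its double-bonded oxygen, is bonded to O5, where the reactant has it bonded to C9. O5 is single-bonded to both C1 and C7, which is an ester linkage. C7-O5 drops to a single bond and C7-C9 rises to a double bond between the two drawings. C9 is the terminal methylene carbon of an alkene, and C7 bears the cyano group on that alkene.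

This saddle point comes with a barrier of 49.8 kcal/mol for step 2. In the reverse direction there is a reverse barrier of 49.9 kcal/mol for step 2. The two sides are set apart by a reaction energy of -0.1 kcal/mol for step 2. The ring at this saddle point has lengths of 2.04 Å for C1-O5 and 2.25 Å for C1-C9 at the saddle point of step 2. Among its bond orders are C1-O5 with a bond order of 0.29 and C1-C9 with a bond order of 0.30. The two bonds that change their order in the drawings show C7-C9 with a bond order of 1.35 and C7-O5 with a bond order of 1.42.

With the last side reached, the two steps are set on one scale. Each step is an entry of its own in the data set; we have joined them: one entry's product is the next entry's reactant, and its energies in the two entries agree within 0.05 kcal/mol. Whether a molecule would take this road, the numbers do not say. On the two barriers: step 1's barrier, 52.1 kcal/mol, is the largest, but step 2's, 49.8 kcal/mol, lies within 3.0 kcal/mol of it: no step of this chain is called the slowest. On the last side: the end of this chain lies 19.6 kcal/mol below the starting molecules. On the saddle points: the saddle point of step 1, 52.1 kcal/mol above the starting molecules, is the highest point of this chain. On the second step's place on this scale: the product of step 1 lies 19.5 kcal/mol below the starting molecules; step 2's barrier is 49.8 kcal/mol; so its saddle point lies 30.3 kcal/mol above the starting molecules. Finally, for the chain as a whole: the largest rise of this chain, 52.1 kcal/mol, runs from the starting molecules to the saddle point of step 1.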